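`COC1C[O:2][CH2:4]1>>CO[C@@H]1C[O+:2]=[C-:4]1.[H][H]` Of the atoms at the ring methylene group beside the ring oxygen, whose charge changes most toward negative on the way to the transition state? As drawn, the reactant is a four-membered cyclic ether with a methoxy group on the ring carbon opposite the ring oxygen. One methylene carbon next to that oxygen gives up both of its hydrogens: C4-H4a breaks, C4-H4b breaks, and H4a-H4b forms. The products are dihydrogen and a ring with a formally negative carbon doubly bonded to a formally positive oxygen. In the calculation, at the product end of the path the product molecules lie side by side in one complex.

Atom by atom, the IAO charge, at B3LYP-D3(BJ)/def2-SVP, in e at the reactant end of the path, then at the transition state, then at the product end: O2 -0.42, -0.29, -0.22; C4 -0.05, -0.04, -0.03; H4a 0.12, 0.14, 0.02; H4b 0.12, -0.08, -0.03. H4b is one of the two hydrogens on the methylene carbon that leave as dihydrogen, and among the named atoms H4b has become more negative by 0.20 e on the way to the transition state, more than any other. O2 is the ring oxygen, bonded directly to the carbon that gives up both hydrogens, and the largest shift toward positive charge among the named atoms on the way to the transition state is O2's: 0.13 e.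

Bond by bond, the Wiberg order (IAO basis, at B3LYP-D3(BJ)/def2-SVP) at the reactant end of the path, the transition state, the product end: H4a-H4b 0.00, 0.40, 0.98; C4-H4a 0.94, 0.55, 0.02; C4-H4b 0.95, 0.47, 0.01; C4-O2 0.96, 1.24, 1.47. The synchronicity at the transition state is 0.92: it is counted only over the bonds that form or break (H4a-H4b, C4-H4a and C4-H4b), not over those that only change their order, and 1 would mean that all of them have gone through the same share of their change in bond order. C4-H4b and C4-H4a make up 37% and 33% of the stretching of the three forming and breaking bonds in the transition state's imaginary mode (892i cm-1): the largest shares. Reactant end of the path, transition state, product end: in that order, the sum of the Wiberg orders of the changing bonds that end at one atom: H4b (H4a-H4b and C4-H4b): 0.95, 0.87, 0.99, the transition state's neither the lowest nor the highest of the three by as much as 0.10. For the departure of dihydrogen from C4 the calculation gives a barrier in electronic energy above the minimum at the reactant end of the path at ωB97M-V/def2-TZVP//B3LYP-D3(BJ)/def2-SVP in the gas phase that comes to 91.7 kcal/mol.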